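Question: in `C[C:5]#[C:1]C.c1coc(O[BH:9]Oc2ccco2)c1>>C/[C:5](=[CH:1]\C)[B:9](Oc1ccco1)Oc1ccco1`, what happens to the named atoms, and what barrier does this step carry?

C5-B9 and C1-H9 have to be made, and B9-H9 has to be broken. As drawn, from left to right, this step is a hydroboration of an alkyne by a free monomeric borane, boron and hydrogen adding to one side over four centres.

The alkyne is a chain of four carbon atoms whose two inner atoms, C5 and C1, are joined by the triple bond. Each of these two atoms bears one methyl group besides its partner in the triple bond, and the labels alone tell the two apart. In the borane, B9 has three neighbours: H9 and two oxygen atoms. Each of these oxygen atoms links B9 to a furan ring, a five-membered ring with one ring oxygen, and it stands on the ring carbon next to that ring oxygen. The two groups on B9 are alike as drawn.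

The product is an alkene in which C5-C1, the triple bond of the alkyne, is drawn as a double bond. C5 now bears its methyl group and B9, C1 bears its methyl group and the former H9, and B9 bears C5 and the two oxygen atoms. As drawn, H9 and B9 stand on the same side of that double bond, and the two methyl groups stand on the opposite side.

In this class two molecules meet at the saddle point; its barriers here are measured from the separated molecules, at B3LYP-D3(BJ)/def2-SVP, on that level's own geometries and harmonic frequencies, each gas ideal at 1 atm, 298.15 K. Zero-point energy, thermal enthalpy and entropy all change on the way up; the first two changes, and minus the temperature times the third, make the electronic barrier a free energy of activation. This step's barrier: 16.6 kcal/mol in electronic energy, 28.2 kcal/mol in free energy; the correction is +11.6 kcal/mol. Taken alone the entropy term amounts to +11.7 kcal/mol; joining two freely moving molecules into one unit at the saddle point trades translation and rotation for vibration. Over 76 counted steps of the class: a median correction of +13.5 kcal/mol, +10.9 kcal/mol to +14.5 kcal/mol for four in five; this step's correction lies inside that range. With only the electronic barrier of a further step in hand: add 13.5 kcal/mol, keep 2.6 kcal/mol as margin; at least four of five counted steps lay inside. On this step the rule predicts 30.1 kcal/mol, the calculation finds 28.2 kcal/mol, 1.9 kcal/mol away, inside the margin.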